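How high a barrier stands in front of this one step? I write it down as drawn: `Oc1c(O)c(c(O)c2C(C(O)=C(N[C:6](=[O:8])[O:9][C:4]([CH3:2])(C)C)C(=O)c12)=O)CC>>C1(=O)c2c(C(C(=C1O)N[C:6]([OH:8])=[O:9])=O)c(c(c(c2O)CC)O)O.[C:4](C)(C)=[CH2:2]`. The drawing shows a loss of isobutene from a tert-butyl carbamate.

Now I read the labels. In the reactant, O9 joins C6 to C4. C4 is the central carbon of the tert-butyl group, and C2 is one of its three methyl carbons. H2 is a hydrogen on C2. O8 is the carbonyl oxygen on C6. C6 also bears a nitrogen. That nitrogen is bonded to a ring carbon with a carbonyl carbon on one side and a hydroxyl-bearing carbon on the other. In the product, the former H2 is on O8, C6 is double-bonded to O9, and C4 is double-bonded to C2.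

I commit to the bookkeeping. One bond forms: O8-H2. Two bonds break: O9-C4 and C2-H2. C6-O8 drops to a single bond. C6-O9 turns into a double bond. C4-C2 turns into a double bond.

Three questions are open. How long are the three bonds at the transition state? How far has each bond changed there? How much energy does the step need?

I begin with the lengths. The reactant has an O9-C4 length of 1.47 Å in the path's first minimum and C2-H2 at 1.09 Å in the path's first minimum. The transition state shows O8-H2 measuring 1.44 Å and O9-C4 at 2.34 Å and C2-H2 at 1.24 Å. The product has an O8-H2 separation of 0.98 Å at the path's end.

Next I want a second measure of each bond. Here bond orders are of Wiberg's kind, by GFN2-xTB. The three bonds that form or break show a bond order of 0.26 for O8-H2 in the transition state, a bond order of 0.12 for O9-C4 and a bond order of 0.54 for C2-H2. Around them I find a bond order of 1.28 for C6-O8, a bond order of 1.49 for C6-O9 and a bond order of 1.38 for C4-C2.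

Now I turn to the opening question. For the energies, counting starts at the minimum at the start of the path, in gas-phase electronic energy. The energies and geometries come from a neural network potential named OrbMol v2. The potential mimics ωB97M-V/def2-TZVPD. A small network trained on related steps at the potential's target DFT level corrected the electronic energies. This step has a barrier of 41.9 kcal/mol. For the whole step I get an energy change of 17.4 kcal/mol between the two end minima, the products lying together as one complex. The barrier belongs to a single starting conformer. The electronic energies include no zero-point energy, while a hydrogen moves in this step. The drawing leaves out a hydrogen bond from a hydroxyl hydrogen to O8, present at all three points.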